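I begin with the drawing: `N1(CCC(CC1)C)c1nc(N2CCN(CC2)C)c[c:1]c1N(C[CH:7]=[CH2:6])C(=O)c1ccc(C#N)o1>>c1(N2CCC(C)CC2)nc(c[c:1]2c1N(C[C@H:7]2[CH2:6])C(=O)c1ccc(C#N)o1)N1CCN(CC1)C`. C1 is the radical carbon, in a pyridine ring. One ring neighbour of C1 bears hydrogen. The other ring neighbour carries an amide nitrogen. That nitrogen holds two groups: an allyl group, and a carbonyl joined to a furan ring with a cyano group. The allyl group reaches the reacting atoms directly. Its methylene carbon is bonded to the nitrogen and to C7, and C6 is the terminal alkene carbon. The pyridine ring also carries a methylpiperidine and a methylpiperazine, each through a nitrogen.

Now the bonds. C7-C1 forms. C6-C7 turns into a single bond. In the reactant the unpaired electron stands on C1. In the product it stands on C6, a methylene end outside the new ring. The new ring has five members. What happens here is an attack of an aryl radical on an allyl group that makes a five-membered ring.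

I fix my reference for the alkene bond: a C6-C7 distance of 1.32 Å at the path's reactant end. How far apart are C7 and C1 in the transition structure? How much has C6-C7 stretched there? The computed structure has a C7-C1 distance of 2.31 Å at the saddle point, alongside a C6-C7 distance of 1.35 Å at the transition state. I set the closed ring beside that: it shows C7-C1 of length 1.53 Å at the end of the path, alongside a C6-C7 distance of 1.49 Å at the end of the path.

Next I ask how high the barrier is, and where the step comes out. For the energies, counting starts at the minimum at the start of the path, with gas-phase free energy (298 K, 1 atm, Grimme's treatment of low modes). The geometries and energies were computed with the neural network potential OrbMol v2. The ring closure costs a 7.4 kcal/mol barrier. For the whole step I have a -28.1 kcal/mol reaction energy, from start to end of the path. The barrier rests on a single starting conformer. The potential stands in for ωB97M-V with def2-TZVPD.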